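The bonds to be made and broken stand in the reaction `C[CH:6]=[CH2:4].ON[CH2:7][CH3:2]>>C[CH2:6][CH3:4].ON[CH:7]=[CH2:2]`: C6-H7 and C4-H2 form, H7-C7 and H2-C2 break. Its class: steps of two public data sets, computed anew, in which bonds between the same elements form, break and change their order in the same pattern.

One reactant is propene, `[CH2:4]=[CH:6]C`. Its double bond joins C6 and C4; C6 bears the methyl group and one hydrogen, and C4 is a methylene end with two hydrogens. The other reactant is ethylhydroxylamine, `[CH3:2][CH2:7]NO`, in which one nitrogen carries the ethyl group, a hydroxy group and one hydrogen. In the ethyl group, C7 is the methylene carbon bonded to nitrogen, and it bears H7 and one further hydrogen; C2 is the methyl carbon, and it bears H2 and two further hydrogens. Both molecules are neutral as drawn.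

The step hands two hydrogens from the ethyl group to the alkene: H7 passes from C7 to C6, and H2 passes from C2 to C4. At the saddle point the reacting atoms form a ring of six atoms, running C6, H7, C7, C2, H2, C4 and back to C6. The nitrogen, its hydroxy group and the methyl group of propene stand outside that ring. In the products, C6-C4 drops to a single bond, giving propane, `CCC`, and C7-C2 rises to a double bond, giving the vinyl compound `[CH2:2]=[CH:7]NO`, in which C7 bears nitrogen and one hydrogen and C2 is a methylene end.

Barriers from the separated molecules, in electronic energy, in the gas phase, on geometries optimised at B3LYP-D3(BJ)/def2-SVP. Between M06-2X/def2-TZVP and ωB97M-V/def2-TZVP this step's barrier moves by +0.5 kcal/mol: from 52.3 kcal/mol to 52.8 kcal/mol. The 71 steps of its class computed alike show +0.4 kcal/mol in the median for that change, eight of ten between -0.2 kcal/mol and +1.1 kcal/mol: this step lies inside that span. Between M06-2X/def2-TZVP and ωB97M-V/def2-TZVP the class's median move is small, +0.4 kcal/mol: on a next step of this class computed alike it is the allowance that counts: 0.7 kcal/mol around the barrier at M06-2X/def2-TZVP with the median added, as in eight of ten or more of these steps. For this step too the sum came within the allowance: 52.7 kcal/mol, 0.1 kcal/mol from its barrier at ωB97M-V/def2-TZVP; with nothing added the two barriers lie 0.5 kcal/mol apart; this step is itself among the 71 steps counted.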